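The forecaster thought of the five-membered ring before anything else. I write the step down as drawn: `C[c:9]1[n:8][n:4][n:2](-c2ccc(-c3cccc(Cl)c3)cc2)[n:5]1>>C[C:9]#[N+:5][N-:2]c1ccc(-c2cccc(Cl)c2)cc1.[N:8]#[N:4]`. As drawn, from left to right, this step is a loss of dinitrogen from a 2,5-disubstituted tetrazole to a nitrile imine.

I read the ring atom by atom. It runs C9, N8, N4, N2, N5 and back to C9. C9 carries the methyl group. N2 carries a phenyl ring, and that ring bears a chlorophenyl group. Two bonds break: C9-N8 and N2-N4. N4 and N8 leave as dinitrogen. C9, N5 and N2 stay together as the chain of the nitrile imine, and the aryl group stays on N2.

Now I follow the forecaster's reasoning on the barrier. The forecaster reasoned that dinitrogen would bring a very strong triple bond. It reasoned that this gain would arrive only late on the path. It argued that the ring would have to give up its own stabilization beforehand. The forecaster concluded that this pairing would push the barrier up. The aryl group on N2 should help only a little, and the methyl group on C9 should help slightly. The forecaster judged that these two effects would trim the barrier a little.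

Then I follow it on the lengths. The forecaster mistakenly judged C9-N8 the weaker of the two breaking bonds, though the weaker one is the nitrogen-nitrogen bond N2-N4. On that premise it expected C9-N8 to stretch the more at the transition state. The forecaster thought N2-N4 shorter and stiffer in the ring. It expected that bond to stretch somewhat less. The forecaster concluded that the transition state should sit around the middle of the path. Both bonds should then be partly broken.

Now I turn to the calculation, one question at a time. I begin with the carbon-nitrogen bond that breaks. The ring holds C9-N8 measuring 1.36 Å at the reactant end of the path. Moving along the path, I find C9-N8 measuring 1.78 Å at the transition state. The forecast of 2.10 Å for C9-N8 was 0.32 Å too long.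

The nitrogen-nitrogen bond that breaks is my next question. In the ring I read N2-N4 measuring 1.33 Å at the reactant end of the path. The saddle point shows N2-N4 measuring 2.20 Å at the transition state. The forecast of 2.00 Å for N2-N4 was 0.20 Å too short.

Geometry is settled, so I want the energy of the step. Unless something else is named, an energy here is an electronic energy at B3LYP-D3(BJ)/def2-SVP in the gas phase, and a barrier is counted from the minimum at the reactant end of the path. What does the balance between the two ends look like? For the step as a whole, the calculation has a reaction energy in electronic energy between the minima at the two ends of the path at B3LYP-D3(BJ)/def2-SVP in the gas phase that comes to 17.9 kcal/mol.

How high is the climb? The computed answer is a 38.7 kcal/mol barrier in electronic energy above the minimum at the reactant end of the path at B3LYP-D3(BJ)/def2-SVP in the gas phase. The blind forecast of 40.0 kcal/mol for the barrier in electronic energy above the minimum at the reactant end of the path at B3LYP-D3(BJ)/def2-SVP in the gas phase was 1.3 kcal/mol too high, which counts as a hit.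

That leaves the look of the transition state. I need bond orders and charges for it. Bond orders are Wiberg bond orders in the IAO basis and charges are IAO charges. I start with the two breaking bonds, and the optimised structure has C9-N8 with a bond order of 0.54 at the transition state and N2-N4 with a bond order of 0.30. C9-N8 has made 60% of its change in bond order. N2-N4 has made 76% of its change in bond order. On average the two breaking bonds stand at 68% of their change in bond order.

I look at the other side of the ledger too. In the drawn products, N4-N8 is the triple bond of dinitrogen and C9-N5 is a triple bond in the nitrile imine. At the saddle point those two stand as C9-N5 with a bond order of 1.90 at the transition state and N4-N8 with a bond order of 2.52.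

Now the charges, each atom at both places. The ring has 0.15 e on N2 at the reactant end of the path, and the saddle point has -0.18 e on N2 at the transition state. For the carbon I read 0.19 e on C9 at the reactant end of the path, and then 0.13 e on C9 at the transition state. The departing nitrogen next to that carbon starts with -0.21 e on N8 at the reactant end of the path and then has -0.05 e on N8 at the transition state.

Three things remain, and I take them one by one. The calculation also yields a synchronicity of 0.88 at the transition state. Along the path N2-N4 changes before C9-N8. The path runs in one stage. The blind forecast that the transition state would be central does not hold: the saddle point is late.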